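`C[S@@:5](=[O:7])[C@H:3]1CC[CH2:6]1`

Let us start with the bonds. H6-C6 breaks, C3-S5 breaks, and H6-O7 forms. Look at the labelled reaction with me: `C[S@@:5](=[O:7])[C@H:3]1CC[CH2:6]1>>C[S:5][OH:7].C1C[CH:6]=[CH:3]1`. In the reactant `C[S@@:5](=[O:7])[C@H:3]1CC[CH2:6]1` the sulfur S5 carries a methyl group and the oxygen O7, and it is attached to C3, a carbon of a four-membered ring. C6 is the ring neighbour of C3 and carries H6. What do you get when H6 passes to O7 and S5 lets go of C3? Two molecules: `CSO`, which takes away sulfur, oxygen and the hydrogen as S5-O7 drops to a single bond, and `[CH:6]1=[CH:3]CC1`, in which C6-C3 rises to a double bond.

Where do the structures come from? The saddle point and the minima on both sides of it were optimised at B3LYP-D3(BJ)/def2-SVP, and the other levels are single points on those structures. You need one convention for what comes next: unless something else is named, an energy here is an electronic energy at B3LYP-D3(BJ)/def2-SVP in the gas phase, and a barrier is counted from the reactant at its lowest located minimum.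

How high is the saddle point? At the level of the geometries, you find a barrier of 27.5 kcal/mol in electronic energy above the reactant at its lowest located minimum at B3LYP-D3(BJ)/def2-SVP in the gas phase. And where do the two products lie? The same calculation gives a reaction energy in electronic energy between the separate, relaxed molecules of the two sides at B3LYP-D3(BJ)/def2-SVP in the gas phase that comes to 17.9 kcal/mol.

Now take the level whose name differs only by the missing dispersion term. What does it say of the saddle point? Here you meet a barrier of 26.5 kcal/mol in electronic energy above the reactant at its lowest located minimum at B3LYP/def2-SVP//B3LYP-D3(BJ)/def2-SVP in the gas phase. As for the shift, in electronic energy in the gas phase, the change from B3LYP-D3(BJ)/def2-SVP to B3LYP/def2-SVP//B3LYP-D3(BJ)/def2-SVP moves the barrier, counted from the reactant at its lowest located minimum, by 1.0 kcal/mol, which counts as about the same. For the products this level has a reaction energy in electronic energy between the separate, relaxed molecules of the two sides at B3LYP/def2-SVP//B3LYP-D3(BJ)/def2-SVP in the gas phase that comes to 11.1 kcal/mol.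

One level remains, with another name in both of its parts. Which barrier does it give? The single points yield a barrier of 39.8 kcal/mol in electronic energy above the reactant at its lowest located minimum at ωB97M-V/def2-TZVP//B3LYP-D3(BJ)/def2-SVP in the gas phase. For the two products you read a reaction energy in electronic energy between the separate, relaxed molecules of the two sides at ωB97M-V/def2-TZVP//B3LYP-D3(BJ)/def2-SVP in the gas phase that comes to 24.4 kcal/mol. And the shift against the level of the geometries? Note it down beside the barrier: in electronic energy in the gas phase, the change from B3LYP-D3(BJ)/def2-SVP to ωB97M-V/def2-TZVP//B3LYP-D3(BJ)/def2-SVP raises the barrier, counted from the reactant at its lowest located minimum, by 12.3 kcal/mol.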